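The bonds to be made and broken can be read from the reaction as drawn, `CC(=O)c1ccc([C:6](=[O:2])[CH:10]=[C:3]=[O:4])cc1.C[C:9]#[CH:7]>>CC(=O)c1ccc(-[c:6]2[o:2][c:9](C)[cH:7][c:3](=[O:4])[cH:10]2)cc1`. Two bonds form, O2-C9 and C3-C7, and none breaks; every other change is one of bond order. On the left stands an aroyl ketene. C6 carries the aryl ring, is double-bonded to O2 and is single-bonded to C10. C10 bears a hydrogen and is double-bonded to C3, and C3 in turn is double-bonded to O4; this stretch from C10 to O4 is the ketene unit. The aryl ring also carries an acetyl group para to C6, and that group stands unchanged on both sides of the arrow. The partner is propyne: C9 bears the methyl group, C7 bears the terminal hydrogen, and a triple bond joins them.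

The product as drawn holds a six-membered ring with one oxygen atom in it, a pyranone. Going round from the oxygen, the ring runs O2, C6, C10, C3, C7, C9 and back to O2. The drawing fixes the orientation of the alkyne: the methyl-bearing C9 is bonded to O2 and the hydrogen-bearing C7 to C3. The methyl group and the aryl ring therefore stand on the two carbons flanking O2, and O4 remains as the carbonyl oxygen on C3, outside the ring.

The bonding inside the ring is rearranged in the same step. O2-C6 drops to a single bond, and C6-C10 rises to a double bond. C10-C3 drops to a single bond, and C9-C7, the triple bond of propyne, drops to a double bond. O2 starts as a carbonyl oxygen on C6 and ends as the ring oxygen, bonded to C6 and C9. C3 starts as the central carbon of the ketene unit and ends as the ring carbonyl carbon, bonded to C10, C7 and O4. How high does the saddle point of this step stand?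

Each number in a solvent rests on single points at the gas-phase geometries, in electronic energy at B3LYP-D3(BJ)/def2-SVP, and is set against the gas phase; the barrier is counted from the complex of the two partners; up to 0.5 kcal/mol counts as about the same. The calculation gives a barrier of 17.5 kcal/mol in the gas phase. Acetonitrile raises the barrier by 0.9 kcal/mol in the conductor-like model and raises it by 0.6 kcal/mol in SMD. Toluene raises the barrier by 0.5 kcal/mol in the conductor-like model and lowers it by 0.3 kcal/mol in SMD: both count as about the same as in the gas phase. In the conductor-like model the barrier comes out about the same in acetonitrile and in toluene: 0.4 kcal/mol apart. Charges are IAO charges. The labelled atoms are O2, O4 and the carbons C3, C6, C7, C9 and C10; at them O2-C9 and C3-C7 form, and O2-C6, C6-C10, C10-C3 and C9-C7 change in bond order, while C3-O4, drawn double on both sides, changes only in its computed order. The labelled atoms bear 0.14 e more charge, whatever its sign, at the transition state than at the reactant end of the path. Take 100 steps computed alike whose labelled atoms bear over 0.10 e more charge, signs aside, at the transition state: acetonitrile in the conductor-like model lowers the barrier in 62 of them, leaves it about the same in 21 and raises it in 17; this step is among the 17 with the higher barrier; in SMD acetonitrile raises this step's barrier.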